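Four bonds to hydrogen change hands in `[CH2:3]=[CH2:7].C[CH:8]=[CH2:6]>>[CH:3]#[CH:7].C[CH2:8][CH3:6]`. C3-H3 breaks and C7-H7 breaks on the ethene, `[CH2:3]=[CH2:7]`. C8-H3 forms and C6-H7 forms on the propene, `C[CH:8]=[CH2:6]`. The products are `C#C` and `CCC`.

What happens to the two carbon-carbon bonds? In the drawn structures C7-C3 is a double bond in the reactant and a triple bond in the product. C8-C6 drops to a single bond.

What shape must the reacting atoms take? H3 sits between C3 and C8, and H7 sits between C7 and C6. C3 is bonded to C7, and C8 to C6, so the six atoms close a ring at the saddle point.

What distinguishes the two ends of the propene? C8 carries the methyl group, while C6 is a methylene end. The ethene has no such difference between C3 and C7. Do the two hydrogen transfers then look alike at the saddle point?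

How long are the four changing bonds there? The calculation gives lengths of 1.34 Å for C8-H3 and 1.31 Å for C6-H7 and 1.38 Å for C3-H3 and 1.44 Å for C7-H7 at the transition state. On the ethene side, C7-H7 at the transition state, 1.44 Å, is longer than C3-H3, 1.38 Å.

How far has each bond come? A word on the measure is needed here: bond orders are Wiberg bond orders in the IAO basis and charges are IAO charges, at B3LYP-D3(BJ)/def2-SVP on the data set's geometries. For the hydrogen that goes to the methylene end, at the transition state, C7-H7 and C6-H7 are about equally far along. In shares, C7-H7 stands at 58% of its change in bond order at the transition state, and C6-H7 stands at 57% of its change in bond order. For the hydrogen that goes to the methyl-bearing carbon, C3-H3 stands at 53% of its change in bond order, and C8-H3 stands at 52% of its change in bond order.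

Have the carbon-carbon bonds changed as well? The calculation finds a C7-C3 bond order of 2.38 and a C8-C6 bond order of 1.29.

Does the saddle point look like the reactants or like the products? Over the whole ring, the four forming and breaking bonds have made 55% of their change in bond order on average at the transition state, and this is a central transition state.

Do the two hydrogens carry charge in this ring? The calculation puts 0.13 e on H3 at the transition state and 0.13 e on H7.

Now the energies, and their convention comes before them: energies are given in electronic energy at B3LYP-D3/TZVP in the gas phase, unless something else is named, and a barrier is counted from the separate reactants, each as the data set optimised it on its own. The energies are the RGD1 data set's own, at B3LYP-D3/TZVP; the set assigned the saddle point to this reaction with a trained classifier and reports no path followed from it at a DFT level; bond orders and charges are ours, at B3LYP-D3(BJ)/def2-SVP on the data set's geometries.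

How high is the barrier? The calculation gives a barrier of 58.1 kcal/mol in electronic energy at B3LYP-D3/TZVP in the gas phase (above the separate reactants, each as the data set optimised it on its own).

How do the two sides compare? The calculation gives a reaction energy of 14.3 kcal/mol in electronic energy at B3LYP-D3/TZVP in the gas phase (between the molecules of the two sides, each as the data set optimised it on its own).

And the way back, in which propane hands two hydrogens to ethyne? For that direction the calculation gives a reverse barrier of 43.8 kcal/mol in electronic energy at B3LYP-D3/TZVP in the gas phase (above the separate products, each as the data set optimised it on its own).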